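`[CH2:4]=[N+:5]=[N-:1].CC(=O)N(C)[C:9](C)=[CH2:3]>>CC(=O)N(C)[C@@:9]1(C)[N:1]=[N:5][CH2:4][CH2:3]1`

`[CH2:4]=[N+:5]=[N-:1].C[C:9]([N+](=O)[O-])=[CH2:3]>>C[C@@:9]1([N+](=O)[O-])[N:1]=[N:5][CH2:4][CH2:3]1`

One class holds both reactions shown: taken from left to right as drawn, either one is a 1,3-dipolar cycloaddition of a diazo compound to an alkene.

One group differs between the two structures: the acetyl(methyl)amino member has an acetyl(methyl)amino group on C9 of the alkene, and the nitro member has a nitro group there. In each case a nitrogen atom of the group is bonded to C9; the acetyl(methyl)amino group's nitrogen also carries a methyl and an acetyl group, the nitro group's two oxygen atoms. The left-hand side of each reaction holds two separate molecules. One is the diazo compound, whose chain runs from the methylene carbon C4 through the formally positive central nitrogen N5 to the formally negative terminal nitrogen N1. The other is the alkene, whose methylene end C3 is double-bonded to C9, and C9 also carries a methyl group. The right-hand side of each reaction is one molecule, a ring of five atoms in the sequence C9, N1, N5, C4, C3. For both members, C4-C3 forms and N1-C9 forms. C4-N5 drops to a single bond, C3-C9 drops to a single bond, and the formal charges on N5 and N1 are gone. The changed group stands directly on C9, an atom whose bonds change: on the left at the alkene carbon, on the right at the ring carbon bonded to N1 and C3.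

A difference of 1.0 kcal/mol or less is too close to call; above that, the lower reaction energy is the more negative or less positive one; at neither level is a structure relaxed again: reactants and products stand as optimised at B3LYP-D3(BJ)/def2-SVP; neither the kind of energy nor the medium changes: each number is an electronic reaction energy in the gas phase; for both members the reaction energy is taken between the separate, relaxed molecules of the two sides, right-hand side less left-hand side. For the reaction energy at B3LYP-D3(BJ)/def2-SVP the calculation returns -31.8 kcal/mol for the acetyl(methyl)amino member and -33.6 kcal/mol for the nitro member; the nitro member's reaction energy is the lower of the two, by 1.8 kcal/mol. At ωB97M-V/def2-TZVP the acetyl(methyl)amino member shows a reaction energy of -38.2 kcal/mol, the nitro member one of -39.2 kcal/mol; the two differ by 1.0 kcal/mol: too close to call. The nitro member's reaction energy less the acetyl(methyl)amino member's equals the energy of an exchange on paper, in which the nitro member's reaction runs forwards and the acetyl(methyl)amino member's backwards. The shifts from B3LYP-D3(BJ)/def2-SVP to ωB97M-V/def2-TZVP are -6.4 kcal/mol (the acetyl(methyl)amino member) and -5.6 kcal/mol (the nitro member); with its sign, the difference is -1.8 kcal/mol before and -1.0 kcal/mol after the change, 0.8 kcal/mol apart. For this class the count runs over 132 pairs, which draw on 150 reactions: the median sizes are 5.8 kcal/mol for the shift of a reaction energy and 0.5 kcal/mol for the change of a difference; in eight pairs out of ten the change stays at 1.3 kcal/mol or less; 92 pairs can be ranked at B3LYP-D3(BJ)/def2-SVP, and at ωB97M-V/def2-TZVP the ranking is unchanged in 77, reversed in none and lost, as too close, in 15; this pair was itself counted. For a pair of the class that was not counted, take the difference as it stands at B3LYP-D3(BJ)/def2-SVP and use that value at ωB97M-V/def2-TZVP: eight pairs out of ten stay within 1.3 kcal/mol; the lower member stays the lower in 77 of 92 pairs that can be ranked; single reaction energies are shifted at least twice as much, 5.8 kcal/mol against 0.5 kcal/mol in the median; the counts compare one setting with the other and give no verdict on either level. For this pair the rule is off by 0.8 kcal/mol, a miss within the 1.3 kcal/mol that covers eight pairs in ten; and a ranking is possible at B3LYP-D3(BJ)/def2-SVP (the nitro member lower) but not at ωB97M-V/def2-TZVP.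

How often such an estimate holds was counted on some computed cases of the class; for further cases it may hold less often.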